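Take the bonds you have to make and break, and read them from the reaction: `C[C:9](C)=[S+:6][O-:1].C[C:7]#[C:8]c1cccc(F)c1>>C[C:9]1(C)[S:6][O:1][C:8](c2cccc(F)c2)=[C:7]1C`. Two bonds form, C9-C7 and O1-C8. No bond is drawn as breaking outright. C9-S6 drops to a single bond, and C7-C8 drops to a double bond.

Now see what each atom carries in the drawing. On the left, C9 bears two methyl groups and is double-bonded to S6. S6 bears a formal positive charge and is joined to O1, which bears a formal negative charge. In the other partner, C7 bears a methyl group, C8 bears the fluorophenyl ring, and a triple bond joins the two. Follow the atoms around on the right and you get a ring of five atoms: C9, S6, O1, C8, C7, and back to C9. The two methyl groups stay on C9, the methyl group stays on C7, and the fluorophenyl ring stays on C8. You will also see a double bond between C7 and C8, and the formal charges on S6 and O1 are gone from the drawing.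

The step drawn here, read from left to right, is a 1,3-dipolar cycloaddition of a sulfine (a thiocarbonyl oxide) to an alkyne.

You need two conventions before any numbers come in. The level is B3LYP-D3(BJ)/def2-SVP in the gas phase and the energies are given in electronic energy, unless something else is named; a barrier is counted from the complex of the two partners. Charges are IAO charges and bond orders are Wiberg bond orders in the IAO basis.

Now take the path from the reactant end, and keep your eye on two pairs of atoms, C9 with C7 and O1 with C8. How long are C9-C7 and O1-C8 near that end? In the calculation, 3% into the stretch of the path in which the bonds change, the electronic energy at B3LYP-D3(BJ)/def2-SVP in the gas phase stands at 13.7 kcal/mol above the complex of the two partners; C9-C7 is 2.63 Å long (bond order 0.07), O1-C8 is 2.56 Å long (0.05).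

Where does the transition state lie? The transition state lies at 35% of the stretch of the path in which the bonds change, and judged by how far the bond changes have come, the transition state is early.

How high does it stand? The calculation gives a 22.4 kcal/mol barrier in electronic energy above the complex of the two partners at B3LYP-D3(BJ)/def2-SVP in the gas phase. Beside it stands a 29.8 kcal/mol barrier in electronic energy above the complex of the two partners at ωB97M-V/def2-TZVP//B3LYP-D3(BJ)/def2-SVP in the gas phase.

Which of your two new bonds has come further at that point? C9-C7 is further along than O1-C8 at the transition state.

And do C9-C7 and O1-C8 change together or one after the other? Along the path O1-C8 lags behind C9-C7. In numbers, C9-C7 is half changed at 42% of the stretch of the path in which the bonds change, and O1-C8 is half changed at 61% of that stretch. The path runs in one stage.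

Then look at C9-C7 and O1-C8 once more: 75% into the stretch of the path in which the bonds change, the electronic energy at B3LYP-D3(BJ)/def2-SVP in the gas phase stands at 3.4 kcal/mol below the complex of the two partners; C9-C7 is 1.67 Å long (bond order 0.89), O1-C8 is 1.82 Å long (0.70).

The point at 75% of that stretch is not the path's end: its energy stands 45.1 kcal/mol above the minimum at the product end of the path. The step comes with a -48.5 kcal/mol reaction energy in electronic energy between the minima at the two ends of the path at B3LYP-D3(BJ)/def2-SVP in the gas phase. The def2-SVP basis is too small for the bonds of oxidised sulfur. B3LYP-D3(BJ)/def2-SVP puts this step's reaction energy too low: on the same geometries ωB97M-V/def2-TZVP gives -41.4 kcal/mol.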